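In `O=C[C:8]([CH:5]=[CH2:7])=[CH2:2].c1coc(C[CH:1]=[O:9])c1>>O=C[C:8]1=[CH:5][CH2:7][C@@H:1](Cc2ccco2)[O:9][CH2:2]1` the reacting atoms of the aldehyde are C1 and O9, and C1 carries one hydrogen and a methylene group. That methylene bears the part that varies from member to member. The other reactant, `[CH2:7]=[CH:5][C:8](=[CH2:2])C=O`, is common to all five members: its chain runs from the methylene end C2 through C8 and C5 to the methylene end C7, a formyl group sits on C8, and C5 carries a hydrogen. Two bonds form, C7-C1 and C2-O9, and they close the six-membered ring of C1, O9, C2, C8, C5 and C7 in the product `O=C[C:8]1=[CH:5][CH2:7][C@@H:1](Cc2ccco2)[O:9][CH2:2]1`. C7-C5 drops to a single bond, C8-C2 drops to a single bond and C1-O9 drops to a single bond, while C5-C8 rises to a double bond.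

What differs stands on the methylene group next to C1, outside the ring that closes. In `[O:9]=[CH:1]Cc1ccco1` that methylene bears a furan ring, joined through the ring carbon next to the ring oxygen. In `[O:9]=[CH:1]Cc1ccoc1` it bears a furan ring again, joined through a ring carbon that has no bond to that oxygen. In `[O:9]=[CH:1]Cc1ccc(Br)cc1` it bears a benzene ring with a bromine opposite the point of attachment, and in `[O:9]=[CH:1]Cc1cc(F)cc(F)c1` a benzene ring with two fluorine atoms, each separated from the point of attachment by one ring carbon. In `[O:9]=[CH:1]CF` a single fluorine atom sits directly on the methylene. The drawn structures thus fall into three groups: two members with a furan ring, two with a halogen-bearing benzene ring, and one with the halogen on the methylene itself. In every member the reacting atoms form a ring of six atoms at the transition state, and the same atoms, C1 and O9, take up the new bonds on the aldehyde side.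

How high is the barrier of this step, and how much does it change with the group on the methylene? Unless something else is named, an energy here is an electronic energy at ωB97M-V/def2-TZVP on geometries from B3LYP-D3(BJ)/def2-SVP in the gas phase and a barrier is counted from the separated molecules. The calculation arrives at a barrier of 19.9 kcal/mol in electronic energy above the separated molecules at ωB97M-V/def2-TZVP//B3LYP-D3(BJ)/def2-SVP in the gas phase for the 2-furyl member. Setting the benzene ring with one halogen beside the lone fluorine atom, the barrier in electronic energy above the separated molecules at ωB97M-V/def2-TZVP//B3LYP-D3(BJ)/def2-SVP in the gas phase for the 4-bromophenyl member, 18.9 kcal/mol, and that for the fluoro member, 18.9 kcal/mol, are about the same. Across the two groups still open, the barrier in electronic energy above the separated molecules at ωB97M-V/def2-TZVP//B3LYP-D3(BJ)/def2-SVP in the gas phase for the 3-furyl member, 20.1 kcal/mol, is higher than that for the 3,5-difluorophenyl member, 18.6 kcal/mol. These values span a range of 1.5 kcal/mol between the lowest and the highest value of the barrier in electronic energy above the separated molecules at ωB97M-V/def2-TZVP//B3LYP-D3(BJ)/def2-SVP in the gas phase in the series.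

Which other quantity changes from member to member along with the barrier? One candidate is the reaction energy of the ring closure. In rising order of the reaction energy in electronic energy between the separate, relaxed molecules of the two sides at ωB97M-V/def2-TZVP//B3LYP-D3(BJ)/def2-SVP in the gas phase: the fluoro member, -33.8 kcal/mol, and the 2-furyl member, -33.6 kcal/mol, and the 3,5-difluorophenyl member, -33.0 kcal/mol, and the 4-bromophenyl member, -32.9 kcal/mol, about the same; the 3-furyl member, -30.9 kcal/mol.

The next questions concern the transition state itself, and by bond order is meant the Wiberg bond order in the IAO basis, at B3LYP-D3(BJ)/def2-SVP. The transition state is central in all five members. How far have the two new bonds come in each member? In the calculation, the two forming bonds have made 41% of their change in bond order on average at the transition state of the 2-furyl member, and the two forming bonds have made 42% of their change in bond order on average at the transition state of the 4-bromophenyl member. Likewise, the two forming bonds have made 41% of their change in bond order on average at the transition state of the fluoro member, and the two forming bonds have made 42% of their change in bond order on average at the transition state of the 3,5-difluorophenyl member. For the remaining member, the two forming bonds have made 43% of their change in bond order on average at the transition state of the 3-furyl member.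

How evenly do the two bonds change? The optimised structures carry a synchronicity of 0.94 at the transition state of the 2-furyl member, a synchronicity of 0.93 at the transition state of the 4-bromophenyl member and a synchronicity of 0.97 at the transition state of the fluoro member. Beside these stand a synchronicity of 0.94 at the transition state of the 3,5-difluorophenyl member and a synchronicity of 0.95 at the transition state of the 3-furyl member.

Distances give one further view of the aldehyde with the fluorine atom on its methylene. The optimised structure has C7-C1 at 2.09 Å and C2-O9 at 1.97 Å at the transition state of the fluoro member. C7-C1 and C2-O9 are about equally far along at the transition state of the fluoro member.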